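Reactant end: two separate molecules, with no new bond between them yet. On one side is the organic azide `Clc1ccc([N:3]=[N+:7]=[N-:2])cc1`, on the other the cyano compound `CS(=O)(=O)[C:9]#[N:5]`.

Reading the azide: a para-chlorophenyl ring carries N3, N3 is double-bonded to N7, and N7 is double-bonded to N2. As drawn, N7 has the formal plus charge, N2 has the formal minus charge, and N3 is neutral. Reading the partner: a methyl group is on sulfur, the sulfur carries two oxygens, and the same sulfur is bonded to C9. C9 is triply bonded to N5, and N5 has nothing else attached. So the three-nitrogen chain has N3 and N2 as its ends, and the triple bond has C9 and N5 as its ends.

The step as drawn: `Clc1ccc([N:3]=[N+:7]=[N-:2])cc1.CS(=O)(=O)[C:9]#[N:5]>>CS(=O)(=O)[c:9]1[n:3](-c2ccc(Cl)cc2)[n:7][n:2][n:5]1`.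

The step drawn here, read from left to right, is a 1,3-dipolar cycloaddition of an organic azide to a cyano group.

Two bonds form, N3-C9 and N2-N5, and each joins an end of the chain to an end of the cyano group. The product `CS(=O)(=O)[c:9]1[n:5][n:2][n:7][n:3]1-c1ccc(Cl)cc1` has a five-membered ring of four nitrogens and one carbon. Going round that ring, N3 is bonded to C9 and N7, N7 to N2, N2 to N5, and N5 back to C9. The methylsulfonyl group stays on C9, and the chlorophenyl ring stays on N3.

Energies and bond orders have to come from the calculation. For these notes, unless something else is named, an energy here is an electronic energy at B3LYP-D3(BJ)/def2-SVP in the gas phase and a barrier is counted from the complex of the two partners. Also, by bond order is meant the Wiberg bond order in the IAO basis.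

Two pairs of atoms to keep an eye on along the path: N3 with C9, and N2 with N5. 4% of the way along the stretch of the path in which the bonds change, the electronic energy at B3LYP-D3(BJ)/def2-SVP in the gas phase lies 8.9 kcal/mol above the complex of the two partners; N3-C9 measures 2.30 Å (bond order 0.11), N2-N5 measures 2.62 Å (0.05).

Where does the transition state lie? The transition state lies at 42% of the stretch of the path in which the bonds change.

How high does it stand? The calculation finds a 17.8 kcal/mol barrier at B3LYP-D3(BJ)/def2-SVP in the gas phase, in electronic energy, above the complex of the two partners. Beside it stands a 22.1 kcal/mol barrier at ωB97M-V/def2-TZVP//B3LYP-D3(BJ)/def2-SVP in the gas phase, in electronic energy, above the complex of the two partners.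

Is the transition state early or late? Early or late is judged here by the bond orders: on average the two forming bonds have come 28% of their way at the transition state (early under 40%, late over 60%), which makes it early; the place on the way, in per cent of the stretch, is a second measure. Along the path the bonds change in one stage.

Past the transition state, back to the same two pairs: N3 with C9, N2 with N5. 77% of the way along the stretch of the path in which the bonds change, the electronic energy at B3LYP-D3(BJ)/def2-SVP in the gas phase lies 1.3 kcal/mol below the complex of the two partners; N3-C9 measures 1.47 Å (bond order 1.01), N2-N5 measures 1.80 Å (0.81).

The path goes on beyond the point at 77% of that stretch: the energy there is still 28.8 kcal/mol above the minimum at the product end of the path.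

For the step as drawn, the calculation has a reaction energy of -30.1 kcal/mol at B3LYP-D3(BJ)/def2-SVP in the gas phase, in electronic energy, between the minima at the two ends of the path.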